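A: Which groups sit next to the metal here?

B: Here is the step: `[Pd+:4]<-1<-2([c:2]3cccc4cc(c(nc34)Cl)/C=N/NC(NC3CCCC3)=S)(<-[P:1](c3ccccc3[P:5]1(C)C)(C)C)<-[CH:6](=[CH2:3]2)C(OC)=O>>[Pd+:4]<-1<-2<-3([C@H:6](C(OC)=O)[CH2:3][c:2]43c3nc(c(cc3cc[cH]42)/C=N/NC(NC2CCCC2)=S)Cl)<-[P:1](c2c(cccc2)[P:5]1(C)C)(C)C`. The ligands on Pd4 at the start include bis(dimethylphosphino)benzene. Pd4 also holds C2 of a quinoline ring and the alkene C6-C3, whose carbon C6 carries a methyl ester.

A: And the method?

B: Behind the geometries and energies stands OrbMol v2 (a neural network potential).

A: What happens at the metal?

B: As drawn, the step is an insertion of an alkene into a bond between cationic palladium and an aryl carbon. In the drawing C2-C3 forms while Pd4-C3 breaks and Pd4-C2 loosens. At the end the ring that moved is held side-on by Pd4, through C2 and a neighbouring carbon, drawn as two arrows. On Pd4, C2 lies opposite P5 at the start and C6 opposite P1 at the end, and no rearranged form was calculated.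

A: What else belongs to the start?

B: At the start the alkene already lies in the plane of the other ligands, and the cost of turning it from an upright form is not counted. The system is a cation with one charge, taken without a counterion.

A: The forecaster saw the drawing, the kind of step, the method and a note on the starting form, but no number. The forecaster judged the small, rigid chelate with its electron-rich methyl donors to weaken the metal hold on the aryl carbon, and with the alkene already beside that group it saw little reorganisation ahead. It pictured a four-centre migration onto the unsubstituted end, C3, with the metal keeping C6. The positive charge and the electron-poor ester seemed to help, as the ester stabilised the developing metal-alkyl bond at C6. Against that it weighed firm back-donation to the alkene and the crowding at C6, while the ring nitrogen and ortho hydrogen beside C2 twisted the aryl plane in a way migration needed anyway. From this balance it settled on a moderate barrier. It also called the step clearly downhill, as a pi bond gave way to a sigma bond and ring carbons filled the vacant site, though the weak arene hold limited the gain. At the transition state it pictured the forming bond at a distance typical of four-centre structures, with the bridging aryl carbon only modestly stretched from the metal.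

B: What did the calculation find for the bonds?

A: C2-C3 is 2.64 Å before the step, 2.04 Å at the saddle point and 1.52 Å after the step. The guess for C2-C3 at the saddle, 2.02 Å, was 0.02 Å too short. Before the step Pd4-C2 is 2.07 Å, at the transition state 2.13 Å. The guess of 2.13 Å for Pd4-C2 in the transition state met the computed value. Pd4-C3 is 2.33 Å before the step, 2.34 Å at the transition state and 2.71 Å after the step.

B: What do the other bonds do?

A: Before the step C6-C3 is 1.36 Å, at the saddle point 1.42 Å, after the step 1.53 Å. Pd4-C6 runs from 2.14 Å at the saddle to 2.09 Å after the step. Before the step Pd4-P5 is 2.35 Å, at the saddle point 2.28 Å, after the step 2.24 Å. Before the step Pd4-P1 is 2.25 Å, at the transition state 2.29 Å, after the step 2.35 Å.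

B: What set the energy scale?

A: OrbMol v2 imitates ωB97M-V/def2-TZVPD, and a small network taught at this level on like steps corrected the electronic energies.

B: And the energy profile?

A: The measure is gas-phase electronic energy, from the first minimum. The path needs a climb of 7.4 kcal/mol to the saddle point. The path was followed from a single starting conformer. The forecast of 15.0 kcal/mol for the barrier came out 7.6 kcal/mol too high. The second minimum sits 17.5 kcal/mol below the first. That leaves an activation barrier of 24.9 kcal/mol for the way back. On the end minus the start the forecaster gave -14.0 kcal/mol, which is 3.5 kcal/mol too high.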